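What changes in the step `CO[B:6](OC)[CH2:7]/[CH:9]=[CH:5]/Cl.FC(F)C[CH:8]=[O:1]>>CO[B:6](OC)[O:1][C@@H:8](CC(F)F)[C@H:5](Cl)[CH:9]=[CH2:7]`, and how high is its barrier?

The bonds to be made are C5-C8 and B6-O1, and the bond to be broken is C7-B6. The step drawn here, read from left to right, is an allylboration of an aldehyde. The boron partner is `CO[B:6]([CH2:7]/[CH:9]=[CH:5]/Cl)OC`. Its boron atom B6 bears two methoxy groups and the methylene carbon C7. C7 is joined to C9, and C9 is double-bonded to C5, which carries a chlorine atom and one hydrogen. The aldehyde is `[O:1]=[CH:8]CC(F)F`. Its carbonyl carbon C8 is double-bonded to O1 and carries one hydrogen and a methylene group, and that methylene group is joined to a carbon with two fluorine atoms.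

In the same step, C9-C7 rises to a double bond, C5-C9 drops to a single bond and O1-C8 drops to a single bond. At the saddle point the reacting atoms B6, O1, C8, C5, C9 and C7 form a ring of six atoms, and its shape is a boat.

In the product, `[CH2:7]=[CH:9][C@@H:5](Cl)[C@H:8](CC(F)F)[O:1][B:6](OC)OC`, B6 bears three oxygen atoms, O1 among them. C8 now holds O1 and C5 and is a stereocentre. C5, also a stereocentre, holds the chlorine atom, C8 and C9, and C7 is the terminal methylene of a new alkene.

Both barriers count from the separated molecules, at B3LYP-D3(BJ)/def2-SVP in the gas phase, with geometries and harmonic frequencies of that level; in this class two molecules meet at the saddle point. At absolute zero the vibrations still hold energy, the zero-point energy; its change up to the saddle point corrects the electronic barrier. With zero-point energy the barrier of this step reads 8.2 kcal/mol, in electronic energy 6.7 kcal/mol: they differ by the correction, +1.5 kcal/mol. Counted over 56 of the class's steps, the correction has a median of +1.9 kcal/mol; the middle four fifths reach from +1.4 kcal/mol to +2.4 kcal/mol; the step told here lies inside that range. With 1.9 kcal/mol added, the electronic barrier met the barrier with zero-point energy within 0.5 kcal/mol in at least four of five counted steps; the same serves for a further step of the class. 6.7 kcal/mol plus 1.9 kcal/mol makes 8.6 kcal/mol; computed: 8.2 kcal/mol; the gap, 0.4 kcal/mol, lies inside the margin.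

How often such an estimate holds was counted on some computed cases of the class; for further cases it may hold less often.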